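How high is the barrier when this amide turns? Start with the drawing.

`O=C(O)c1c(Cc2cccc3ccccc23)c(C2CC2)c2[n:4](c1=[O:5])[C@@H:7]([C:9]([NH:1][c:6]1cccc[cH:3]1)=[O:2])CS2`

The moving part is C9-N1. C9 carries the carbonyl oxygen O2 and is bonded to C7, a ring carbon that also holds N4, while N1 carries H1 and a phenyl ring through C6. N4 sits in a ring with the carbonyl oxygen O5, and that ring also bears a carboxylic acid beside the carbon holding O5, a cyclopropyl group and a naphthylmethyl group. A sulfur atom closes the fused ring that contains C7. What happens here is a rotation about the carbon-nitrogen bond of an N-aryl amide. Keep that bond in view as you read on. OrbMol v2, a neural network potential, gave the structures and energies.

Before any calculation, a forecaster looked at this drawing and reasoned its way through the motion. The start, it thought, is the usual favoured anilide, with the aryl ring on the oxygen side and H1 pointing back toward C7, while the end puts the ring beside the crowded carbon C7 and is the less stable form. The aryl group on N1 competes for the nitrogen lone pair and the withdrawing lactam nitrogen N4 on C7 weakens the amide a little further, and the aryl group regains some conjugation once the amide twists, so the forecaster placed the barrier below that of simple secondary amides. Against this, it saw a weak hydrogen bond from H1 to O5, contested by the neighbouring acid, which is lost on rotation and adds a little back. For the end, it added the intrinsic anilide preference to the lost contact with O5, and let some aryl twisting ease the trouble near C7. At the saddle point it pictured the lone pair perpendicular to the carbonyl system and N1 pyramidal, with C9-N1 stretched almost to a single bond.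

Now turn to what the calculation found. The scale is gas-phase electronic energy, and a barrier counts from the starting form. The answer to our opening question is a climb of 17.3 kcal/mol to the saddle point. Only one starting conformer was followed. The forecast of 15.5 kcal/mol for the barrier was 1.8 kcal/mol too low.

What about the end of the step? The step ends 6.5 kcal/mol above its start, and that leaves 10.8 kcal/mol for the reverse step. On end minus start the forecaster said 4.5 kcal/mol, which is 2.0 kcal/mol too low.

Where do the groups on N1 go? C6 and H1 trade places: C6 is on the side of O2 in the form it leaves, H1 in the form it reaches. The torsion O2-C9-N1-H1 moves from about 175° through 107° at the transition state to about 10°. At the transition state the torsion O2-C9-N1-C6 comes to -121°; it is about -10° in the form it leaves and about 175° in the form it reaches. At the transition state both groups on N1 lean away from O2, one on each face of the carbonyl plane.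

And the axis itself? C9-N1 goes from 1.35 Å in the form it leaves to 1.42 Å at the transition state and to 1.36 Å in the form it reaches. The forecast of 1.44 Å for the axis at the saddle point was 0.02 Å too long. In the form it leaves the sum of the three bond angles at N1 is 360°, at the transition state about 340°, in the form it reaches 358°. C9-C7 reads 1.54 Å at the transition state, against 1.55 Å in the form it leaves and 1.53 Å in the form it reaches.

What happens to the contact with O5? At the transition state H1···O5 comes to 2.2 Å; it is 1.9 Å in the form it leaves and 3.7 Å in the form it reaches.

What else moves? C7-C9 turns as well on the way. In the form it leaves the torsion angle N4-C7-C9-O2 is about 120°, at the transition state 180°, in the form it reaches about -150°. The group joined through N1-C6 turns as well. The departure from flat about N1-C6 moves from about 15° through about 40° at the transition state to about 80°.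

The bond can also turn with the nitrogen pyramid inverted; that saddle point was not computed. Every figure you have read here belongs to the route you have just followed. The potential copies ωB97M-V/def2-TZVPD.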